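Two bonds have to be made in `[CH:2]#[N+:6][O-:3].CN(C)[C:5]#[C:4]C>>CN(C)[c:5]1[cH:2][n:6][o:3][c:4]1C`: C2-C5 and O3-C4. No bond is drawn as breaking. On the left, C2-N6 and C5-C4 are both drawn triple; on the right, both sit inside a five-membered ring. C5 carries the dimethylamino group, C4 carries the methyl group, and C2 keeps its hydrogen. O3 stays joined to N6, and that link ends up in the ring as well.

As drawn, from left to right, this step is a 1,3-dipolar cycloaddition of a nitrile oxide to an alkyne.

Anyone planning this ring closure wants plain answers to two questions. How high is the barrier, and how much energy does the whole step release? A third question comes straight behind them: how far does the barrier depend on the level of theory used to get it?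

The structures come from one optimisation. The saddle point and the minima on both sides were found at B3LYP-D3(BJ)/def2-SVP, and at the saddle point the reacting atoms form a ring of five atoms. Every other level here is a single point on those structures. The level is B3LYP-D3(BJ)/def2-SVP in the gas phase, the energies are given in electronic energy and a barrier is counted from the complex of the two partners, unless something else is named. On that footing the calculation has a barrier of 20.3 kcal/mol at B3LYP-D3(BJ)/def2-SVP in the gas phase, in electronic energy, above the complex of the two partners. For the whole step it has a reaction energy of -76.7 kcal/mol at B3LYP-D3(BJ)/def2-SVP in the gas phase, in electronic energy, between the minima at the two ends of the path.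

Now one change at a time, beginning with the basis set while the functional stays as it was. This single point carries a barrier of 20.6 kcal/mol at B3LYP-D3(BJ)/def2-TZVP//B3LYP-D3(BJ)/def2-SVP in the gas phase, in electronic energy, above the complex of the two partners. Beside that barrier stands a reaction energy of -73.2 kcal/mol at B3LYP-D3(BJ)/def2-TZVP//B3LYP-D3(BJ)/def2-SVP in the gas phase, in electronic energy, between the minima at the two ends of the path. From B3LYP-D3(BJ)/def2-SVP to B3LYP-D3(BJ)/def2-TZVP//B3LYP-D3(BJ)/def2-SVP the barrier, counted from the complex of the two partners, moves by 0.3 kcal/mol: the two values count as about the same; both barriers are in electronic energy in the gas phase.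

Next the basis set goes back to the one used for the structures, and the functional changes. Here the calculation returns a barrier of 20.6 kcal/mol at PBE0-D3(BJ)/def2-SVP//B3LYP-D3(BJ)/def2-SVP in the gas phase, in electronic energy, above the complex of the two partners. The step as a whole comes out with a reaction energy of -84.4 kcal/mol at PBE0-D3(BJ)/def2-SVP//B3LYP-D3(BJ)/def2-SVP in the gas phase, in electronic energy, between the minima at the two ends of the path. From B3LYP-D3(BJ)/def2-SVP to PBE0-D3(BJ)/def2-SVP//B3LYP-D3(BJ)/def2-SVP the barrier, counted from the complex of the two partners, moves by 0.3 kcal/mol: the two values count as about the same; both barriers are in electronic energy in the gas phase.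

One more functional remains, again with that basis set. This single point yields a barrier of 24.1 kcal/mol at ωB97X-D/def2-SVP//B3LYP-D3(BJ)/def2-SVP in the gas phase, in electronic energy, above the complex of the two partners. For the whole step it yields a reaction energy of -83.3 kcal/mol at ωB97X-D/def2-SVP//B3LYP-D3(BJ)/def2-SVP in the gas phase, in electronic energy, between the minima at the two ends of the path. From B3LYP-D3(BJ)/def2-SVP to ωB97X-D/def2-SVP//B3LYP-D3(BJ)/def2-SVP the barrier, counted from the complex of the two partners, rises by 3.8 kcal/mol; both barriers are in electronic energy in the gas phase.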